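I start with the ring in which the bonds change, and I write out the step so that I can count its atoms: `C[CH:8]=[N+:2]=[N-:9].CCC[C:7]1=[CH:4]CCC1>>CCC[C@:7]12CCC[C@H:4]1[C@H:8](C)[N:2]=[N:9]2`. Five atoms take part: C8, N2 and N9 from one molecule, C7 and C4 from the other. At the saddle point they form a ring of five atoms. The step drawn here, read from left to right, is a 1,3-dipolar cycloaddition of a diazo compound to an alkene.

Now I read the structures. C8 carries a methyl group and one hydrogen. N2 is the central nitrogen, with the plus charge. N9 is the end nitrogen, with the minus charge. C7 carries the propyl chain and C4 carries one hydrogen. Both belong to a carbon ring of five atoms, and that ring stays intact. Two bonds form. C8-C4 is a new bond. N9-C7 is a new bond. C4-C7 drops to a single bond. C8-N2 drops to a single bond. The product carries no formal charge on any atom.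

That settles the connectivity. The energies are still open. How high is the saddle point above the two separated molecules? Where does the product lie? How far do these numbers differ from level to level?

The saddle point and the minima on both sides were optimised at B3LYP-D3(BJ)/def2-SVP, in the gas phase. Every other level here is a single point on those structures. What follows is electronic energy at B3LYP-D3(BJ)/def2-SVP in the gas phase, with each barrier counted from the separated molecules, wherever nothing else is named.

I begin with the level of the structures. For the climb to the saddle point, the calculation finds an 11.5 kcal/mol barrier at B3LYP-D3(BJ)/def2-SVP in the gas phase, in electronic energy, above the separated molecules. For the whole step I note a -37.9 kcal/mol reaction energy at B3LYP-D3(BJ)/def2-SVP in the gas phase, in electronic energy, between the separate, relaxed molecules of the two sides.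

Now I keep the structures and change the level. I take B3LYP/6-31G(d) next. Its single point gives an 18.7 kcal/mol barrier at B3LYP/6-31G(d)//B3LYP-D3(BJ)/def2-SVP in the gas phase, in electronic energy, above the separated molecules. From B3LYP-D3(BJ)/def2-SVP to B3LYP/6-31G(d)//B3LYP-D3(BJ)/def2-SVP the barrier, counted from the separated molecules, rises by 7.2 kcal/mol; both barriers are in electronic energy in the gas phase. For the whole step I write down a -32.2 kcal/mol reaction energy at B3LYP/6-31G(d)//B3LYP-D3(BJ)/def2-SVP in the gas phase, in electronic energy, between the separate, relaxed molecules of the two sides.

Then comes the third level, M06-2X/6-31G(d). This single point yields a 13.4 kcal/mol barrier at M06-2X/6-31G(d)//B3LYP-D3(BJ)/def2-SVP in the gas phase, in electronic energy, above the separated molecules. From B3LYP-D3(BJ)/def2-SVP to M06-2X/6-31G(d)//B3LYP-D3(BJ)/def2-SVP the barrier, counted from the separated molecules, rises by 1.9 kcal/mol; both barriers are in electronic energy in the gas phase. The whole step carries a -46.9 kcal/mol reaction energy at M06-2X/6-31G(d)//B3LYP-D3(BJ)/def2-SVP in the gas phase, in electronic energy, between the separate, relaxed molecules of the two sides.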